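Problem: take the rearrangement `C[C:4](C)=[CH:8][NH:1][C:6](N)=O>>[H]/[N:1]=[CH:8]/[C:4](C)(C)[C:6](N)=O`, in which the carbamoyl carbon C6 is bonded to N1 on the left and to C4 on the right. How high is the barrier, and where between reactant and product does the transition state stand? On the convention for the answer: energies are given in electronic energy at B3LYP-D3/TZVP in the gas phase, unless something else is named, and a barrier is counted from the reactant as the data set optimised it on its own. Bond orders and charges are ours, at B3LYP-D3(BJ)/def2-SVP on the geometries of the RGD1 data set; the energies are that set's own, at B3LYP-D3/TZVP; the set assigned the saddle point to this reaction with a trained classifier, and it reports no path followed from it at a DFT level.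

Solution. I read the drawn structures side by side. In the reactant, N1 carries a hydrogen and is bonded to both C8 and C6. C6 is a carbonyl carbon that also holds an amino group. C8 is doubly bonded to C4, and C4 carries two methyl groups. In the product, C6 with its oxygen and amino group sits on C4, which now has four carbon neighbours, and N1 keeps its hydrogen. So the bookkeeping is this: C6-C4 forms, N1-C6 breaks, N1-C8 rises to a double bond, and C4-C8 drops to a single bond. No hydrogen changes place. The reacting atoms N1, C8, C4 and C6 form a ring of four atoms at the transition state.

What does that ring look like in numbers? On definitions: the charges are IAO charges and the bond orders are of Wiberg's kind, in the IAO basis, at B3LYP-D3(BJ)/def2-SVP on the data set's geometries. For the geometry, the calculation gives lengths of 2.05 Å for C6-C4 and 1.61 Å for N1-C6 at the transition state. For the same two bonds it gives a C6-C4 bond order of 0.41 and an N1-C6 bond order of 0.71.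

How far has each of these two come between reactant and product? In shares of change, C6-C4 has made 45% of its change in bond order, and N1-C6 has made 35% of its change in bond order. Do the two backbone bonds shift along with them? The calculation gives an N1-C8 bond order of 1.60 and a C4-C8 bond order of 1.23. As one figure for how evenly the changes are spread, it gives a synchronicity of 0.88 at the transition state.

Where does that place the transition state? Averaged, on average the two forming and breaking bonds stand at 40% of their change in bond order at the transition state, and the saddle point is early.

How high is the climb? The calculation gives a barrier in electronic energy at B3LYP-D3/TZVP in the gas phase (above the reactant as the data set optimised it on its own) that comes to 70.0 kcal/mol.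

How do the two sides compare in energy? The calculation gives a reaction energy of 8.1 kcal/mol in electronic energy at B3LYP-D3/TZVP in the gas phase (between the molecules of the two sides, each as the data set optimised it on its own).

And the way back, for my own reference? For that direction the calculation gives a reverse barrier of 61.9 kcal/mol in electronic energy at B3LYP-D3/TZVP in the gas phase (above the product as the data set optimised it on its own).

In short: a barrier of 70.0 kcal/mol in electronic energy at B3LYP-D3/TZVP in the gas phase (above the reactant as the data set optimised it on its own); an early transition state.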